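What sits at the reacting atoms? In `COC[C:6]#[N+:2][S-:3]`, C6 carries a methoxymethyl group: a methylene carbon bonded to C6, then an ether oxygen, then a methyl group. N2 stands between C6 and S3 and bears no substituent. It has a formal positive charge, and S3, the end atom of the chain, has a formal negative charge. In the alkyne `FC(F)(F)[C:1]#[CH:9]`, C1 carries a trifluoromethyl group and C9 carries one hydrogen.

The whole step, with these labels, is `COC[C:6]#[N+:2][S-:3].FC(F)(F)[C:1]#[CH:9]>>COC[c:6]1[n:2][s:3][cH:9][c:1]1C(F)(F)F`.

As drawn, from left to right, this step is a 1,3-dipolar cycloaddition of a nitrile sulfide to an alkyne.

Which atom meets which? The chain of C6, N2 and S3 spans the two alkyne carbons by its two ends. C6 meets C1, the carbon with the trifluoromethyl group, and the new bond C6-C1 forms. S3 meets C9, the carbon with the hydrogen, and the new bond S3-C9 forms. Two bonds form in this step, and none breaks as drawn.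

What becomes of the triple bonds? C6-N2 and C1-C9 are each drawn as a triple bond in the reactants and as a ring bond in the product. The nitrogen-sulfur link stays in place.

What is new in the product? `COC[c:6]1[n:2][s:3][cH:9][c:1]1C(F)(F)F` has a five-membered ring that holds one nitrogen, one sulfur and three carbons. The methoxymethyl and trifluoromethyl groups stand on neighbouring ring carbons, S3 has gained a carbon neighbour, and the formal charges are gone.

Electronic energies in the gas phase, barriers from the complex of the two partners; both levels on geometries from B3LYP-D3(BJ)/def2-SVP. From the separated molecules this step's barrier at B3LYP-D3(BJ)/def2-SVP reads 0.4 kcal/mol; they first bind to a complex 8.0 kcal/mol below them, and from that complex the barriers here are counted. One caution: in a basis of this size each partner borrows the other's basis functions once the two are close, which lowers the complex and the transition state by a few kcal/mol against the separated molecules (basis-set superposition).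

This step's barrier reads 8.4 kcal/mol at B3LYP-D3(BJ)/def2-SVP and 10.9 kcal/mol at ωB97M-V/def2-TZVP, a move by +2.5 kcal/mol. The class's own record, 363 steps computed alike: a median move of +2.1 kcal/mol, eight of ten from +0.8 kcal/mol to +3.1 kcal/mol: this step lies inside that span. In eight of ten or more of these steps the class's median, added to the barrier at B3LYP-D3(BJ)/def2-SVP, gave the barrier at ωB97M-V/def2-TZVP to within 1.3 kcal/mol: on a next step of the class computed alike allow for that much. For this step too the sum came within the allowance: 10.5 kcal/mol, 0.4 kcal/mol from its barrier at ωB97M-V/def2-TZVP; taken as it is, the barrier at B3LYP-D3(BJ)/def2-SVP misses that at ωB97M-V/def2-TZVP by 2.5 kcal/mol; this step is one of the 363 steps counted.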